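What does it cost to make the single new carbon-carbon bond of this step? The reaction as drawn is `c1cccc(c1)[C@H]([C@@H]([C:5](C(OCc1ccccc1)=O)=[CH2:4])c1ccccc1)O.C1CC[CH:9]CC1>>c1([C@@H]([C@@H](c2ccccc2)O)[C:5](C(=O)OCc2ccccc2)[CH2:4][CH:9]2CCCCC2)ccccc1`. The drawing shows an addition of a carbon radical at the methylene carbon of an alkene that bears a carbonyl group.

A sceptic reads the structures before asking for anything else. C9 is the radical carbon of the cyclohexyl radical, a member of a six-membered ring. C4 is the methylene carbon of the substrate, with two hydrogens and one carbon neighbour, C5. C5 carries the carbonyl carbon of the benzyl ester and a carbon bearing a phenyl ring; the carbon beyond that bears a hydroxyl group and a second phenyl ring. One bond forms, C4-C9, and no bond breaks. C4-C5 drops to a single bond, and in the drawn product C5 is the radical centre. What do the groups on C5 do to the barrier? The drawing cannot say.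

What has to be known next is the geometry. How close are C4 and C9 at the transition state, and what has become of the double bond there? The computed structure shows a C4-C9 distance of 2.37 Å in the transition structure, next to C4-C5 at 1.35 Å in the transition state. For comparison, the calculation yields C4-C5 of length 1.33 Å at the reactant end of the path. The two other values belong to the product: C4-C5 at 1.49 Å at the end of the path, beside C4-C9 measuring 1.54 Å at the end of the path.

Now the price of this geometry. For the energies, values are gas-phase electronic energy, counted from the complex of both partners. Behind both energies and geometries stands OrbMol v2 (a neural network potential). How high is the climb? The calculation shows a 2.8 kcal/mol barrier. And where does the step finish? The answer is a reaction energy of -32.5 kcal/mol, from one end of the path to the other. The barrier counts from one conformer and arrangement of the partners, and a lower one is not ruled out. The potential aims to copy ωB97M-V with def2-TZVPD.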